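`CO[B:6](OC)[CH2:7]/[CH:8]=[CH:2]\C.C[CH:1]=[O:9]`

Look at what sits on the atoms that react. You have a boron atom, B6, carrying two methoxy groups and the methylene carbon C7. Next to C7 stands C8, double-bonded to C2, and C2 bears a hydrogen and a methyl group, drawn cis to C7 across that double bond. The partner is acetaldehyde, where C1 bears a hydrogen and a methyl group and is double-bonded to O9. The reaction as drawn is `CO[B:6](OC)[CH2:7]/[CH:8]=[CH:2]\C.C[CH:1]=[O:9]>>CO[B:6](OC)[O:9][C@H:1](C)[C@@H:2](C)[CH:8]=[CH2:7]`. As drawn, from left to right, this step is an allylboration of an aldehyde. Which bonds change at boron? C7-B6 breaks and B6-O9 forms. And along the carbon chain? C2-C1 forms, joining the two carbon fragments. C2-C8 drops to a single bond, C8-C7 rises to a double bond, and O9-C1 drops to a single bond. At the saddle point the reacting atoms form a ring of six atoms, in the boat form. What is new in the product `[CH2:7]=[CH:8][C@H:2](C)[C@@H:1](C)[O:9][B:6](OC)OC`? C1 now bears O9, a hydrogen and a methyl group, C2 carries a vinyl group, and boron bears three oxygens. The geometries come from B3LYP-D3(BJ)/def2-SVP; the barriers, electronic energies in the gas phase, count from the separated molecules. At B3LYP-D3(BJ)/def2-SVP this step's barrier is 4.8 kcal/mol, at B3LYP-D3(BJ)/def2-TZVP 11.2 kcal/mol: a move by +6.4 kcal/mol. Over 56 steps of the class, computed alike, that change has a median of +6.6 kcal/mol; its middle eight tenths run from +5.6 kcal/mol to +8.1 kcal/mol: this step lies inside that span. For a next step computed alike expect the barrier at B3LYP-D3(BJ)/def2-TZVP within 1.5 kcal/mol of its barrier at B3LYP-D3(BJ)/def2-SVP plus the class's median: of the steps counted, eight of ten or more bear that out. Left as it stands, this step's 4.8 kcal/mol at B3LYP-D3(BJ)/def2-SVP lies 6.4 kcal/mol from its barrier at B3LYP-D3(BJ)/def2-TZVP; the class's median added gives a sum of 11.4 kcal/mol, 0.2 kcal/mol away: within the allowance. This step belongs to the 56 steps counted.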